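The bromo member: `O=C[C@]1(Br)C[C@H:4]2[CH:8]=[CH:2][C@@H:3]1[C:5](=O)[O:9]2>>O=[C:5]=[O:9].O=C[C@]1(Br)C[CH:4]=[CH:8][CH:2]=[CH:3]1`. The phenyl member: `O=C[C@]1(c2ccccc2)C[C@H:4]2[CH:8]=[CH:2][C@@H:3]1[C:5](=O)[O:9]2>>O=[C:5]=[O:9].O=C[C@]1(c2ccccc2)C[CH:4]=[CH:8][CH:2]=[CH:3]1`.

The two reactions shown share their class: either one, taken from left to right as drawn, is a retro-Diels-Alder loss of carbon dioxide from the bicyclic adduct of a 2-pyrone and an alkene.

Both reactions have one bicyclic molecule on the left-hand side and two molecules on the right-hand side, one of which is carbon dioxide in each case. Each left-hand molecule is built on a six-membered carbocycle spanned by a lactone bridge. That bridge runs from C3 through the carbonyl carbon C5 and the ring oxygen O9 to C4, and the ring double bond lies between C2 and C8. The second molecule on the right-hand side is a cyclohexadiene. The bonds C3-C5 and C4-O9 break. C3-C2 rises to a double bond, and C8-C4 rises to a double bond. C2-C8 drops to a single bond. O9-C5 rises to a double bond, in the carbon dioxide. The one group that is changed is the bromo group of the bromo member and the phenyl group of the phenyl member. It sits on the ring carbon that also carries the formyl group. On the left-hand side, this carbon is next to C3 and is linked to C4 through the ring methylene, so the group stands on no atom whose bonds change and is next to one. On the right-hand side, the group has the same place in the cyclohexadiene, on the carbon next to C3, with C4 beyond the methylene.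

The four reaction energies are electronic energies, computed for the gas phase; reactants and products keep the structures optimised at B3LYP-D3(BJ)/def2-SVP, at whichever level their energy is computed; both reaction energies are defined alike: the difference between the separate, relaxed molecules of the two sides, with the left-hand side subtracted; lower means more negative or less positive, and a lower member is named only where the two differ by more than 1.0 kcal/mol.

Taken at B3LYP/def2-SVP, the reaction energy is -15.2 kcal/mol in the bromo member's case and -11.5 kcal/mol in the phenyl member's: the bromo member is lower in reaction energy by 3.7 kcal/mol.

The bromo member has a reaction energy of -8.8 kcal/mol at B3LYP-D3(BJ)/def2-SVP, the phenyl member one of -4.8 kcal/mol; the bromo member's reaction energy is the lower of the two, by 4.0 kcal/mol.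

The difference, the phenyl member's reaction energy less the bromo member's, is what a formal exchange would cost or give: the phenyl member's reaction forwards together with the bromo member's backwards.

From B3LYP/def2-SVP to B3LYP-D3(BJ)/def2-SVP, +6.4 kcal/mol is the shift of the bromo member's reaction energy and +6.7 kcal/mol that of the phenyl member's: the difference goes from +3.7 kcal/mol to +4.0 kcal/mol, a change of 0.3 kcal/mol.

For 115 counted pairs from 117 reactions of the class, this change of level shifts a reaction energy by 6.0 kcal/mol and the difference within a pair by 0.2 kcal/mol, median sizes; in eight pairs out of ten the difference changes by at most 0.6 kcal/mol; 59 pairs can be ranked at B3LYP/def2-SVP, and at B3LYP-D3(BJ)/def2-SVP the ranking is unchanged in 47, reversed in none and lost, as too close, in 12; the pairs counted for the class include this pair.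

If a further pair from the class is to be judged, take the difference at B3LYP-D3(BJ)/def2-SVP to be its value at B3LYP/def2-SVP: within 0.6 kcal/mol of that value eight times out of ten; of the 59 ranked pairs the ranking survives in 47; single reaction energies are shifted at least twice as much, 6.0 kcal/mol against 0.2 kcal/mol in the median; the counts compare one setting with the other and give no verdict on either level.

This pair's own difference changes by 0.3 kcal/mol between the two settings, within the rule's 0.6 kcal/mol; the bromo member stays the lower member, at B3LYP/def2-SVP and at B3LYP-D3(BJ)/def2-SVP.

How often such an estimate holds was counted on some computed cases of the class; for further cases it may hold less often.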